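What does "the barrier" amount to for the step `Cl[C:4][CH2:3]C1CCC1>>Cl/[CH:4]=[CH:3]/C1CCC1`, given that one saddle point can be quoted as several correct numbers?

H3-C4 has to be made and H3-C3 has to be broken. H3 moves from C3 to C4, and C3-C4 rises to a double bond. In the reactant, C4 carries the chlorine and C3 as its only two neighbours. In the product, C4 carries the chlorine, the former H3 and the double bond to C3, while C3 keeps one hydrogen beside the ring. The ring itself stays untouched. The step drawn here, read from left to right, is a 1,2-shift of hydrogen in a singlet carbene.

Three things are open. How high does the saddle point of this shift stand above the reactant? How far does that height move when the energy is taken with other functionals and basis sets? What does a continuum solvent do to it?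

The starting point needs fixing before any number: the level is ωB97M-V/def2-TZVP//B3LYP-D3(BJ)/def2-SVP in the gas phase and the energies are given in electronic energy, unless something else is named; a barrier is counted from the reactant at its lowest located minimum. For the passage of H3 from C3 to C4, the calculation finds a barrier of 8.8 kcal/mol in electronic energy above the reactant at its lowest located minimum at ωB97M-V/def2-TZVP//B3LYP-D3(BJ)/def2-SVP in the gas phase. That is the reference for everything below.

Now only the level of theory changes. With the saddle point and the minima on both sides kept as optimised at B3LYP-D3(BJ)/def2-SVP, the barrier in electronic energy above the reactant at its lowest located minimum in the gas phase comes to 10.4 kcal/mol at B3LYP-D3(BJ)/def2-SVP, 10.0 kcal/mol at B3LYP/6-31G(d), 9.2 kcal/mol at M06-2X/6-31G(d) and 8.8 kcal/mol at ωB97M-V/def2-TZVP. Two of these entries can be set directly against the level that supplied the geometries. On the one side, in electronic energy in the gas phase, the change from B3LYP-D3(BJ)/def2-SVP to B3LYP/6-31G(d)//B3LYP-D3(BJ)/def2-SVP moves the barrier, counted from the reactant at its lowest located minimum, by 0.4 kcal/mol, which counts as about the same. On the other, in electronic energy in the gas phase, the change from B3LYP-D3(BJ)/def2-SVP to M06-2X/6-31G(d)//B3LYP-D3(BJ)/def2-SVP lowers the barrier, counted from the reactant at its lowest located minimum, by 1.2 kcal/mol.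

The medium comes last, and three continuum treatments are at hand for this saddle point. With the first, going from the gas phase to a conductor-like polarizable continuum model of acetonitrile at B3LYP-D3(BJ)/def2-SVP, in electronic energy, lowers the barrier, counted from the reactant at its lowest located minimum, by 2.0 kcal/mol. With the second, going from the gas phase to the SMD (solvation model based on density) continuum model of acetonitrile at B3LYP-D3(BJ)/def2-SVP, in electronic energy, lowers the barrier, counted from the reactant at its lowest located minimum, by 3.0 kcal/mol. With the third, going from the gas phase to the SMD (solvation model based on density) continuum model of toluene at B3LYP-D3(BJ)/def2-SVP, in electronic energy, lowers the barrier, counted from the reactant at its lowest located minimum, by 1.6 kcal/mol.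

Where does the step lead once the former H3 is bonded to C4 and the double bond stands? The step shows a -58.2 kcal/mol reaction energy in electronic energy between the minima at the two ends of the path at ωB97M-V/def2-TZVP//B3LYP-D3(BJ)/def2-SVP in the gas phase. The geometry's own level gives a -61.4 kcal/mol reaction energy in electronic energy between the minima at the two ends of the path at B3LYP-D3(BJ)/def2-SVP in the gas phase.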